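`CC(=O)N(C)C[C@@:7]1([N:6](C)C)[N:4]=[N:8]1`

On the drawn structures, the reacting carbon C7 carries two substituents beyond its ring: a dimethylamino group, joined through N6, and a methylene group that links it to an amide nitrogen, which bears a methyl group and an acetyl group. The reaction as drawn is `CC(=O)N(C)C[C@@:7]1([N:6](C)C)[N:4]=[N:8]1>>CC(=O)N(C)C[C:7][N:6](C)C.[N:4]#[N:8]`. The step drawn here, read from left to right, is a loss of dinitrogen from a diazirine to a carbene. The reactant `CC(=O)N(C)C[C:7]1([N:6](C)C)[N:4]=[N:8]1` holds a three-membered ring of C7, N4 and N8, in which N4 and N8 are joined by a double bond and each is joined to C7 by a single bond. C7 has no hydrogen: its four bonds go to N4, N8, N6 and the methylene carbon. N6 stands directly on the ring carbon and has two methyl groups. The amide nitrogen is separated from C7 by the methylene group. Neither N4 nor N8 carries a substituent; each is bonded within the ring alone. No atom in the drawn structures has a formal charge. Between the two sides of the arrow, two bonds break, C7-N4 and C7-N8, and both belong to the ring. N4-N8, drawn double in the ring, is drawn triple in the dinitrogen molecule `N#N`. C7-N6 is drawn single on both sides. In the organic product `CC(=O)N(C)C[C:7][N:6](C)C` the ring is gone, and C7, now the carbene centre, bears two substituents, N6 and the methylene carbon. Gas phase, electronic energies, barriers from the reactant at its lowest located minimum; the geometries come from B3LYP-D3(BJ)/def2-SVP. The barrier of this step: 20.7 kcal/mol at M06-2X/def2-TZVP; 18.9 kcal/mol at ωB97M-V/def2-TZVP; the move, -1.8 kcal/mol. For that change the class's median is -2.1 kcal/mol over 53 steps computed alike; eight of ten lie between -2.4 kcal/mol and -1.8 kcal/mol; this step lies at the upper edge of that span. For a next step of this class computed alike: add the class's median to the barrier at M06-2X/def2-TZVP and allow for 0.3 kcal/mol: in eight of ten or more of these steps the sum lay that near the barrier at ωB97M-V/def2-TZVP. On this step itself 20.7 kcal/mol with the median added gives 18.6 kcal/mol, 0.3 kcal/mol from the 18.9 kcal/mol at ωB97M-V/def2-TZVP: within that allowance; taken as it is, the barrier at M06-2X/def2-TZVP misses that at ωB97M-V/def2-TZVP by 1.8 kcal/mol; this step is itself among the 53 steps counted.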